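`FC(F)(F)O[C:9](=[CH2:5])/[CH:6]=[CH:3]\[CH3:2]`

How far along its path does the saddle point of this step lie, and does it stand where other steps of its kind stand?

A good place to begin is the drawing, and what sits on the reacting atoms: a trifluoromethoxy group, bound through its oxygen to C9 on both sides of the reaction `FC(F)(F)O[C:9](=[CH2:5])/[CH:6]=[CH:3]\[CH3:2]>>FC(F)(F)O/[C:9]([CH3:5])=[CH:6]/[CH:3]=[CH2:2]`. Every other position on the reacting carbons holds hydrogen. C9 itself carries no hydrogen, and its neighbours in the chain are C5 on one side and C6 on the other. The three fluorines sit on the carbon of the group, which is bound to the oxygen and has no bond to the chain.

As drawn, from left to right, this step is a [1,5]-sigmatropic hydrogen shift.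

Now walk along the reactant. It is a diene on a chain of five carbons: C2, C3, C6, C9 and C5, in that order. C5 is a methylene end, double-bonded to C9. C6 and C3 each carry one hydrogen and are joined by the second double bond. C2 is a methyl carbon with three hydrogens, and H2 is one of them. As drawn, C9 and C2 stand on the same side of the double bond between C3 and C6.

The product is also a diene on the same five carbons, with the two ends exchanged. C5 is now a methyl carbon holding the former H2, and C2 is now a methylene end. The oxygen of the group and C3 stand on opposite sides of the double bond between C6 and C9.

Which bonds change? H2-C5 forms and H2-C2 breaks, so one bond to hydrogen is made at one end of the chain and one is lost at the other. Between the two ends, the double bonds change places. C2-C3 rises to a double bond. C6-C9 rises to a double bond. C3-C6 drops to a single bond. C9-C5 drops to a single bond. No carbon-carbon bond forms or breaks, and the five carbons stay linked in the same sequence. The trifluoromethoxy group stays on C9 throughout: in the reactant it stands on a carbon of the double bond to C5, in the product on a carbon of the double bond to C6.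

Counted from the minimum at the reactant end of the path, the energies are electronic, at B3LYP-D3(BJ)/def2-SVP in the gas phase; how far a bond has come is measured by the share made of its change in Wiberg bond order from end to end of the path. The step has a barrier of 33.2 kcal/mol and a reaction energy of -0.5 kcal/mol. At the saddle point H2-C5 measures 1.44 Å (bond order 0.46) and H2-C2 measures 1.43 Å (bond order 0.46). There the two forming and breaking bonds have come 50% of their way on the mean; in its class, 508 steps computed alike, the median is 49% and eight of ten lie between 47% and 51%: this step lies at the upper edge of that span, within a point of its end. Up to a reaction energy of -3.4 kcal/mol, their median, these steps make up the half with the lower reaction energies, with saddle points at a median of 49%; the other half at 50%: within a point of each other: in this class the two halves do not part; this step is of the half with the higher reaction energies. Its class beside two others computed alike, in the order of their median reaction energies; each gives that median and the median of how far the bonds have come at the saddle points: a retro-Diels-Alder loss of dinitrogen from a 3,6-dihydropyridazine to a diene, 274 steps: -31.5 kcal/mol, 38%; a [2+2] cycloaddition of two ketenes to a cyclobutane-1,3-dione, 68 steps: -27.8 kcal/mol, 39%; this step's class, 508 steps: -3.4 kcal/mol, 49%. Within 2 points of the median of this step's class: there lie eight of ten or more of its steps, and so much a next step of the class has to allow for.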